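What does this sulfonium ylide become, and which bonds change between the two sides?

Start with the drawing, `CC(C)C[CH2:6][CH2:1][S@@+:9](C)[CH2-:2]>>C[S:9][CH3:2].CC(C)C[CH:6]=[CH2:1]`, and with the groups at its reacting atoms. Sulfur S9 carries a formal positive charge and three carbons: a methyl group, the methylene C1 at the head of the chain, and C2, a methylene carbon with a formal negative charge. C6 stands next to C1 and bears H6, a second hydrogen and an isobutyl group.

As drawn, from left to right, this step is an alpha',beta elimination of a free sulfonium ylide over five centres, the ylide carbon taking the beta hydrogen, giving an alkene and a sulfide.

The product side holds two neutral molecules. One is dimethyl sulfide, where S9 bears the methyl group from the left side and C2, now a methyl group as well. The other is a terminal alkene with a methylene end at C1, and with the isobutyl group and one hydrogen on C6. The new bond is C2-H6. C6-H6 and C1-S9 are gone, and C6-C1 rises to a double bond.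

A reaction energy is the difference between the separate, relaxed molecules of the two sides; one set of geometries, optimised at B3LYP-D3(BJ)/def2-SVP, serves both levels; electronic energies in the gas phase are used throughout.

This step's reaction energy is -38.5 kcal/mol at B3LYP/def2-SVP and -31.3 kcal/mol at B3LYP-D3(BJ)/def2-SVP; that is a shift of +7.2 kcal/mol.

For this class (50 counted steps), shifts run from +5.0 kcal/mol to +9.6 kcal/mol in eight cases of ten, with a median of +7.3 kcal/mol; this step is among those counted and lies inside that span.

On a further step of the class, the reaction energy at B3LYP-D3(BJ)/def2-SVP is estimated as the one at B3LYP/def2-SVP plus 7.3 kcal/mol, usually to within 2.3 kcal/mol, that span's farthest reach from its median; such a margin covers the move from one level to the other and says nothing of the error left at the second.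

This step by the rule: -38.5 kcal/mol plus 7.3 kcal/mol comes to -31.2 kcal/mol; the value computed at B3LYP-D3(BJ)/def2-SVP is -31.3 kcal/mol; 0.1 kcal/mol apart, inside the margin.

How often such an estimate holds was counted on some computed cases of the class; for further cases it may hold less often.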